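Given `c12c([nH]nn2)ccc(C[N:5](CCCC)CCC[CH2:1][Br:7])c1>>C1C[N+:5]([CH2:1]C1)(Cc1ccc2c(nn[nH]2)c1)CCCC.[Br-:7]`, the forecaster thought of a neutral molecule that would have to become an ion pair with nothing outside it to carry the charge. As drawn, the step is a displacement of bromide by an amine of the same chain, which closes a ring. In the reactant, N5 carries a butyl group, a benzylic methylene and a four-carbon chain that ends in C1, and C1 bears Br7. The ring of the product holds N5 and four carbons, and N5 bears a formal positive charge.

The forecaster reasoned that N5 would attack C1 from behind and expel bromide. The transition state would have to carry separated charge unaided. The forecaster expected a slow step with a late transition state. It reasoned that the bond to bromine would be well stretched before the bond to nitrogen was complete. Several features were thought to lower the barrier. The forecaster judged bromide a good leaving group and C1 an unhindered primary carbon. It argued that the nitrogen would be a fairly basic, polarisable amine. It thought that the butyl and benzylic substituents could help spread the developing positive charge. The forecaster assumed that the tether would spare much of the cost of approach, and that five-membered closure would be the favourable case. Two penalties were thought to work against this. The chain could not reach a perfectly linear attack, which would cost some bending at C1. The nitrogen, on becoming quaternary, should add a small penalty. The forecaster inferred one figure for the barrier from these points. It expected C1-Br7 to be strongly stretched at the transition state. It expected N5-C1 to be fairly short for a displacement, because of the late character and the tether keeping the nitrogen close.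

The neural network potential OrbMol v2 produced both energies and geometries. Values are gas-phase electronic energy, measured from the minimum on the reactant side, unless noted. The ring closure carries a reaction energy of -2.1 kcal/mol between the path's two minima, the products lying together as an ion pair. The climb comes out as a barrier of 25.0 kcal/mol. The blind forecast of 22.0 kcal/mol for the barrier came out 3.0 kcal/mol too low. The path was followed from one initial conformer.

GFN2-xTB supplied the Wiberg bond orders. The saddle point carries a C1-Br7 bond order of 0.54 in the transition state beside an N5-C1 bond order of 0.34. Turning to the lengths, the reactant shows C1-Br7 measuring 1.95 Å at the path's reactant end. The saddle point has a C1-Br7 separation of 2.49 Å at the saddle. The guess of 2.55 Å for C1-Br7 ended up 0.06 Å too long. On the nitrogen side, the product shows N5-C1 at 1.51 Å at the path's end. The saddle point has N5-C1 at 2.01 Å in the transition state. The guess of 2.05 Å for N5-C1 was 0.04 Å too long. The potential stands in for ωB97M-V in def2-TZVPD.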